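Start from the drawing alone, and read each atom off it: `CC(C)/[CH:1]=[S+:7]/[O-:2].CCS[CH:3]=[CH2:9]>>CCS[C@@H:3]1[O:2][S:7][C@H:1](C(C)C)[CH2:9]1`. On the left, C1 carries a hydrogen and an isopropyl group, and a double bond joins it to S7. S7 bears a formal positive charge, and the O2 attached to it a formal negative one. In the second partner, C3 carries a hydrogen and the ethylthio group through its sulfur, while C9 is a bare methylene end, and a double bond joins the two. On the right, the drawn product holds a five-membered ring. Going round it, one meets C3, O2, S7, C1 and C9, with the isopropyl group still on C1 and the ethylthio group still on C3. Neither S7 nor O2 carries a formal charge there. Two bonds form, C1-C9 and O2-C3. C1-S7 drops to a single bond. C9-C3 drops to a single bond as well.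

As drawn, from left to right, this step is a 1,3-dipolar cycloaddition of a sulfine (a thiocarbonyl oxide) to an alkene. This sulfine has two forms, and this step starts from the one with the larger group on carbon across from the oxygen; its barrier and reaction energy count from that form alone.

The atoms to watch are C1, C9, O2 and C3. The setting, unless another is named: electronic energy, B3LYP-D3(BJ)/def2-SVP, the gas phase, with a barrier measured from the complex of the two partners. The bond orders are of Wiberg's kind, in the IAO basis and the charges are IAO charges.

Now the two forming bonds, each checked by its own atoms. How far apart do C1 and C9 stand near the start of the stretch, and how far O2 and C3? In the calculation, once 1% of the stretch of the path in which the bonds change lies behind, the electronic energy at B3LYP-D3(BJ)/def2-SVP in the gas phase has come to 3.6 kcal/mol above the complex of the two partners; C1-C9 measures 2.68 Å (bond order 0.08), O2-C3 measures 2.92 Å (0.03).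

Where, then, does the transition state lie? The transition state comes at 36% of the stretch of the path in which the bonds change. How high does it stand? The climb to it comes out as a barrier of 11.0 kcal/mol above the complex of the two partners, in electronic energy at B3LYP-D3(BJ)/def2-SVP in the gas phase. Beside it stands a barrier of 18.3 kcal/mol above the complex of the two partners, in electronic energy at ωB97M-V/def2-TZVP//B3LYP-D3(BJ)/def2-SVP in the gas phase. And how far have the two forming bonds come at that place? At the transition state the two forming bonds stand, on average, at 34% of their change in bond order; under 40% counts as early and over 60% as late, so it is early; the per cent of the stretch measures something else, the place on the way. Which of them has come further, C1-C9 or O2-C3? C1-C9 is further along than O2-C3 at the transition state.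

Do these two bonds change together, or one after the other? Along the path C1-C9 changes before O2-C3. At which places does each pass the middle of its change? C1-C9 reaches half of its change at 36% of the stretch of the path in which the bonds change, and O2-C3 reaches half of its change at 72% of that stretch. Along the path the bonds change in one stage.

Back to the path beyond the transition state, and to the distance between O2 and C3. How far apart are those atoms at a point further on? Once 74% of the stretch of the path in which the bonds change lies behind, the electronic energy at B3LYP-D3(BJ)/def2-SVP in the gas phase has come to 1.9 kcal/mol below the complex of the two partners; C1-C9 measures 1.60 Å (bond order 0.92), O2-C3 measures 2.10 Å (0.51). The path goes on beyond the point at 74% of that stretch: the energy there is still 33.2 kcal/mol above the minimum at the product end of the path. The calculation then gives a reaction energy that comes to -35.1 kcal/mol between the minima at the two ends of the path, in electronic energy at B3LYP-D3(BJ)/def2-SVP in the gas phase. Oxidised sulfur needs a larger basis than def2-SVP. For steps of this kind the more reliable ωB97M-V/def2-TZVP puts the reaction energy about 4 kcal/mol higher than B3LYP-D3(BJ)/def2-SVP does, which would make it about -31 kcal/mol for this step.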